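The part that moves is the same in both molecules: an amide carbonyl carbon tied to a nitrogen that carries a hydrogen and an aromatic ring. Here is `CCOC(=O)c1c(N)s[c:4]([C:2](=[O:3])[NH:6][c:5]2ccccc2F)c1C`, compound P, with that link at C2-N6. Here is `COc1ccc(C2=NO[C@H]([CH2:11][C:10](=[O:7])[NH:12][c:8]3cc(C(C)C)c(O)cc3C)C2)cc1`, compound Q, with that link at C10-N12. The step, each time, is a rotation around the bond from carbon to nitrogen in an N-aryl amide. In each drawing, the carbonyl oxygen is the mark to follow: O3 sits on C2, and O7 sits on C10. Both energies and geometries stem from OrbMol v2 (a neural network potential).

Start with what is alike at the moving part. Each nitrogen has one hydrogen, H6 on N6 and H12 on N12, and each also bears a benzene ring, through C5 and through C8. Now for what differs there. In compound P, a fluorine sits on a ring carbon next to C5, and the carbonyl carbon C2 is bonded straight to C4, an aromatic thiophene carbon beside the ring sulfur. In compound Q, a methyl group sits on a ring carbon next to C8, and the carbonyl carbon C10 is bonded to C11, a methylene group outside any ring. These molecules differ in more than the groups beside the axis. The thiophene of compound P also holds an amino group, a methyl group and an ethyl ester. The benzene ring of compound Q also holds an isopropyl group and a hydroxyl, and its methylene leads to a stereocentre in a dihydroisoxazole ring that carries a methoxyphenyl group.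

Take compound P first, with the thiophene amide on the page. Counting starts at the first minimum, with gas-phase electronic energy. The path begins with a climb of 10.4 kcal/mol to the saddle point for compound P. A single starting conformer stands behind each barrier. The end of compound P lies 3.4 kcal/mol above the start. C2-N6 of compound P moves from 1.38 Å through 1.46 Å at the saddle point to 1.38 Å. C5 and H6 of compound P trade places: C5 is on the side of O3 in the first minimum, H6 in the second minimum. The group joined through C4-C2 of compound P turns as well, and a turn about N6-C5 of compound P comes with the motion.

Compound Q goes through the same sequence, with its methylene in the place of the thiophene. The path here crosses a saddle point 16.7 kcal/mol above the start for compound Q. The end minus the start of compound Q is 0.5 kcal/mol, too little to call one the lower. At the saddle point C10-N12 of compound Q comes to 1.45 Å; it is 1.36 Å in the first minimum and 1.36 Å in the second minimum. The side of O7 of compound Q is held by C8 in the first minimum and by H12 in the second minimum. A turn about C11-C10 of compound Q comes with the motion, and the group joined through N12-C8 of compound Q turns as well. A single transition state was located per molecule, and others may exist. Keep these figures beside the two drawings when you sketch the next analogue. The potential imitates ωB97M-V in def2-TZVPD. Now set the two amides side by side. Compound P passes over a barrier 6.3 kcal/mol lower than that of compound Q.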